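`[Pd+:2](<-[P:3](C(C)(C)C)(c1ccccc1-c1ccccc1)C(C)(C)C)(<-[OH:5][B-:6]1(OCCO1)[c:1]1ccc(cc1)F)[c:4]1c(C(c2c(C)[nH]c(O)n2)=O)cccn1`

We start with two aryl groups: the para-fluorophenyl group sits on B6 through C1, and the pyridyl group sits on Pd2 through C4. Here is the step on our board: `[Pd+:2](<-[P:3](C(C)(C)C)(c1ccccc1-c1ccccc1)C(C)(C)C)(<-[OH:5][B-:6]1(OCCO1)[c:1]1ccc(cc1)F)[c:4]1c(C(c2c(C)[nH]c(O)n2)=O)cccn1>>[Pd:2](<-[P:3](C(C)(C)C)(c1ccccc1-c1ccccc1)C(C)(C)C)([c:4]1c(cccn1)C(=O)c1c([nH]c(O)n1)C)(<-[OH:5][B:6]1OCCO1)[c:1]1ccc(cc1)F`. In that pyridyl ring, C4 has the ring nitrogen on one side, and on the other a carbon carrying a ketone that leads to an imidazole with methyl and hydroxy groups. Pd2 also holds P3 and O5. P3 belongs to biphenylyl di-tert-butylphosphine. O5 is a hydroxy oxygen that sits on B6 as well, and B6 also carries the two oxygens of a glycol ring. The step is a transmetalation from a bound boronate. Pd2-C1 forms and C1-B6 breaks. This is one step of the cycle, from a complex taken as formed. At the start C1 is bound to B6 and already reaches the fourth site on Pd2. The origin of both geometries and energies is OrbMol v2 (a neural network potential).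

The forecaster saw a pre-organised ring of Pd2, O5, B6 and C1 and judged that little reorganisation was needed, because the aryl group only had to slide from boron to the metal while O5 stayed in place. The cationic metal, carrying a pyridyl ligand with an acyl substituent, looked like a good acceptor, and the fluorine in the para position seemed to deactivate the aryl group only slightly. The glycol ester, in the forecaster's view, kept boron reasonably electron-rich and let it relax readily to a neutral centre. The phosphine crowded the metal but did not block this path, with the aryl group already in place, and the forecaster put the cost mainly in stretching C1-B6 while boron flattened, for a modest barrier. The top of the barrier was placed somewhat early to central. The forecaster called the overall change clearly downhill yet not hugely so: the product gained a strong metal-aryl bond and lost its charge separation, while O5 became a weak donor from a neutral boric ester and the aryl group sat strained opposite the phosphine.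

We open the calculation now. The potential imitates ωB97M-V/def2-TZVPD. We begin with the energies. Gas-phase electronic energy is meant, measured from the starting minimum. The step climbs a barrier of 8.7 kcal/mol. The barrier comes from a single initial conformer. Counted from the start, the final form is 9.0 kcal/mol lower, leaving a return barrier of 17.7 kcal/mol. The guess of 10.0 kcal/mol for the barrier proved 1.3 kcal/mol too high, and the guess of -14.0 kcal/mol for the end minus the start proved 5.0 kcal/mol too low.

We turn to the atoms. Pd2-C1 moves from 2.41 Å through 2.16 Å at the top of the barrier to 2.02 Å, and in the starting form C1-B6 is 1.63 Å, at the top of the barrier 1.93 Å. On the forming bond at the saddle point the forecaster offered 2.22 Å, which is 0.06 Å too long, and the forecast of 1.82 Å for the breaking bond at the transition state proved 0.11 Å too short. At the top of the barrier the four atoms on Pd2 pair off, C1 across from P3 and O5 across from C4. The angle C4-Pd2-C1 goes from 100° in the starting form to 87° at the top of the barrier and to 80° in the final form, and the angle C4-Pd2-O5 runs from 167° through 163° at the top of the barrier to 164°. Pd2-O5 is 2.13 Å in the starting form and 2.15 Å at the top of the barrier. Pd2-P3 comes to 2.43 Å at the top of the barrier, against 2.38 Å in the starting form and 2.50 Å in the final form. The total of the angles between the oxygens at B6 reads 338° at the top of the barrier, against 325° in the starting form and 360° in the final form.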